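Notes to self on `[H]/N=[CH:1]/[NH:8][C:4](C)=[C:5]=C>>[H]/N=[CH:1]\[C:5](=C)/[C:4](C)=[N:8]/[H]`, read off the drawing. The reactant `[H]/N=[CH:1]/[NH:8][C:4](C)=[C:5]=C` has C1 as a carbon bearing one hydrogen, double-bonded to an outer nitrogen that carries its own hydrogen, and single-bonded to N8. N8 carries a hydrogen and sits on C4. C4 bears a methyl group and is double-bonded to C5, the middle carbon of an allene whose other neighbour is a terminal methylene carbon. In the product `[H]/N=[CH:1]\[C:5](=C)/[C:4](C)=[N:8]/[H]` the same imine carbon C1 is attached to C5, the methylene group remains on C5, and N8 is an imine nitrogen on C4.

The bookkeeping: C1-N8 breaks and C5-C1 forms. C4-C5 drops to a single bond, and C4-N8 rises to a double bond. The four reacting atoms C1, N8, C4 and C5 make a ring of four atoms at the transition state, so this is a shift of C1 from one side of the N8, C4, C5 unit to the other.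

What would one expect without numbers? The forecaster reasoned that a four-membered arrangement is intrinsically costly. The forecaster mistook the middle allene carbon for a poor nucleophile, though donation from N8 makes it the allene's nucleophilic site, and thought that the delocalisation around N8 would be given up as C1 comes off. The forecaster argued that the tight ring, not the thermodynamics, should set the barrier. The forecaster also reasoned that the lone pair of the outer imine nitrogen could feed C1 as the bond to N8 stretches. The forecaster concluded that the breaking bond would therefore be helped while the new bond would form against a supposedly reluctant carbon, so that C1-N8 should be further along than C5-C1. The forecaster pictured both bonds as clearly stretched at the saddle point, and it thought that the forming one would be the longer.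

Now the geometry. The calculation gives lengths of 1.53 Å for C1-N8 and 1.77 Å for C5-C1 at the transition state. On the breaking bond: the forecast of 1.95 Å for C1-N8 is 0.42 Å longer than the calculated value. On the forming bond: the forecast of 2.15 Å for C5-C1 is 0.38 Å longer than the calculated value.

How far has each bond come? A convention is needed for that: the bond orders are of Wiberg's kind, in the IAO basis and the charges are IAO charges, at B3LYP-D3(BJ)/def2-SVP on the data set's geometries. The calculation gives a bond order of 0.82 for C1-N8 at the transition state and a bond order of 0.66 for C5-C1. As shares of the change: C1-N8 has made 21% of its change in bond order, and C5-C1 has made 64% of its change in bond order. On the two changing bonds: the blind forecast that C1-N8 would be further along than C5-C1 at the transition state does not hold: C5-C1 is further along than C1-N8 at the transition state. The two bonds of the backbone show a bond order of 1.25 for C4-C5 at the transition state and a bond order of 1.48 for C4-N8. For the average, the two forming and breaking bonds have made 43% of their change in bond order on average, and the saddle point is central.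

Is the migrating carbon polarised against the nitrogen it is attached to in the reactant? The calculation gives C1 with a charge of 0.12 e at the transition state and N8 with a charge of -0.23 e, with C5 with a charge of -0.09 e.

Energies need their convention before anything else: barriers are counted from the reactant as the data set optimised it on its own; unless something else is named they are given in electronic energy, in the gas phase, at B3LYP-D3/TZVP. The RGD1 data set reports no path followed from this saddle point at a DFT level; it assigned the saddle point to this reaction with a trained classifier; the energies, at B3LYP-D3/TZVP, are the set's own, and the bond orders and charges are ours, at B3LYP-D3(BJ)/def2-SVP on the set's geometries. The data set lists this step in the opposite direction: the side told here as the reactant is the one that it lists as the product, and the barrier told here is counted from the data set's own energies of the saddle point and of that side.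

How high is the barrier? The calculation gives a barrier of 49.7 kcal/mol in electronic energy at B3LYP-D3/TZVP in the gas phase (above the reactant as the data set optimised it on its own). On the barrier: the blind forecast of 39.0 kcal/mol for the barrier in electronic energy at B3LYP-D3/TZVP in the gas phase (above the reactant as the data set optimised it on its own) lies 10.7 kcal/mol under the calculated value. Comparing the two sides, the calculation gives a -11.0 kcal/mol reaction energy in electronic energy at B3LYP-D3/TZVP in the gas phase (between the molecules of the two sides, each as the data set optimised it on its own). For the way back the calculation gives a reverse barrier of 60.8 kcal/mol in electronic energy at B3LYP-D3/TZVP in the gas phase (above the product as the data set optimised it on its own).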